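Student: How high is the boat barrier for this rearrangement, and what does that number depend on?

Tutor: Start with the drawn structures. The reactant `[CH2:5]=[CH:8][CH2:9][O:6][CH:3]=[CH2:2]` is an open chain in which O6 links an allyl group and a vinyl group. Both reacting ends, C2 and C5, are plain methylene groups, and C3, C8 and C9 carry only hydrogen. To reach `[CH2:5]([CH:8]=[CH2:9])[CH2:2][CH:3]=[O:6]`, C2-C5 forms and O6-C9 breaks. C3-O6 rises to a double bond, and so does C9-C8. C2-C3 drops to a single bond, and so does C8-C5. The six reacting atoms close a ring at the transition state, and the path asked about has the boat shape.

With bare reacting atoms, the forecaster reasoned that nothing would stabilise charge separation at the transition state. It expected the boat to pay for the eclipsing of its two fragments, so that its barrier should lie above that of a chair. For the reaction energy, the forecaster argued that trading a carbon-oxygen single bond and a carbon-carbon double bond for a carbonyl group and a carbon-carbon single bond should leave the aldehyde the more stable side.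

Now a convention is needed: unless something else is named, an energy here is an electronic energy at ωB97M-V/def2-TZVP on geometries from B3LYP-D3(BJ)/def2-SVP in the gas phase, and a barrier is counted from the reactant at its lowest located minimum. For the climb to the boat saddle point the calculation gives a barrier of 38.3 kcal/mol in electronic energy above the reactant at its lowest located minimum at ωB97M-V/def2-TZVP//B3LYP-D3(BJ)/def2-SVP in the gas phase. On the height, the blind forecast of 33.0 kcal/mol for the barrier in electronic energy above the reactant at its lowest located minimum at ωB97M-V/def2-TZVP//B3LYP-D3(BJ)/def2-SVP in the gas phase came out 5.3 kcal/mol too low. Between the two sides the calculation gives a reaction energy of -17.5 kcal/mol in electronic energy between the separate, relaxed molecules of the two sides at ωB97M-V/def2-TZVP//B3LYP-D3(BJ)/def2-SVP in the gas phase. On that quantity, the blind forecast of -17.0 kcal/mol for the reaction energy in electronic energy between the separate, relaxed molecules of the two sides at ωB97M-V/def2-TZVP//B3LYP-D3(BJ)/def2-SVP in the gas phase came out 0.5 kcal/mol too high, which counts as a hit.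

Your second question concerns the level of theory, with the geometry kept as it is. According to the calculations, the same saddle point gives a barrier in electronic energy above the reactant at its lowest located minimum in the gas phase of 32.7 kcal/mol at B3LYP-D3(BJ)/def2-SVP, 39.7 kcal/mol at M06-2X/def2-TZVP, 34.3 kcal/mol at PBE0-D3(BJ)/def2-TZVP and 38.3 kcal/mol at ωB97M-V/def2-TZVP. Going from B3LYP-D3(BJ)/def2-SVP to M06-2X/def2-TZVP//B3LYP-D3(BJ)/def2-SVP, in electronic energy in the gas phase, raises the barrier by 7.0 kcal/mol. Going from B3LYP-D3(BJ)/def2-SVP to PBE0-D3(BJ)/def2-TZVP//B3LYP-D3(BJ)/def2-SVP, in electronic energy in the gas phase, raises the barrier by 1.6 kcal/mol.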